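Look at the board with me: `CCOC(=O)[C@@H]1CS[C@@H](CCc2ncc(C)c(OC)c2C)[N@@H+:4]1[C@:11](Oc1ccccc1)(OC(C)(C)C)[O-:8].[O:9]=[c:3]1cccc[nH:5]1>>c1(OC)c(C)c(CC[C@@H]2SC[C@@H](C(=O)OCC)[N:4]2[C@:11](OC(C)(C)C)([OH:8])Oc2ccccc2)ncc1C.[c:3]1([n:5]cccc1)[OH:9]`. The forecaster reasoned that the pyridone would bridge the two charged ends of the substrate. The step is a proton relay via 2-pyridone that turns a zwitterionic tetrahedral adduct into the neutral form.

Read the structures for yourself. In the substrate N4 carries H4 and a positive charge, and O8 carries a negative charge on C11, the carbon bonded to N4. C11 also bears a phenoxy group and a tert-butoxy group. In the pyridone H5 sits on N5, and O9 is the carbonyl oxygen on C3. Two bonds break, N4-H4 and N5-H5. Two bonds form, O8-H5 and H4-O9.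

What can you say about the energy from these drawings alone? The forecaster argued that the separated charges would be very costly in the gas phase. It reasoned that the alkoxide on C11 would be strongly basic and that the ammonium beside it would be a strong acid. It expected the loss of those charges to outweigh the cost of forming the hydroxy tautomer, which should be small in the gas phase. The forecaster concluded that a strongly exergonic step from a shallow minimum should have an early, low barrier. It expected zero-point loss in the two stretching modes to shrink that barrier further and the free energy correction to change little.

And the two protons? The forecaster pictured one concerted, asynchronous transfer. The forecaster judged the alkoxide to be the most demanding partner. It expected N5-H5 to be well extended at the transition state. It thought that N4-H4 would be stretched less, with O9 gaining basicity as N5 gave up its proton.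

How high is the climb, then? The energies and coordinates were taken from OrbMol v2, a neural network potential. Barriers start from the path's first minimum, as gas-phase free energy (low modes after Grimme, at 298 K and 1 atm); in that minimum the molecules form one complex. Next comes a barrier of 2.0 kcal/mol. The blind guess of 3.0 kcal/mol for the barrier ended up 1.0 kcal/mol too high. The barrier is counted from one arrangement and conformer of the partners, and a lower one may exist.

What do the two oxygens look like at the transition state? O8-H5 at the transition state, 1.39 Å, is longer than H4-O9, 1.18 Å. For comparison, the calculation gives an O8-H5 distance of 1.00 Å in the path's last minimum and H4-O9 at 0.99 Å at the end of the path.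

How far has each bond changed? Wiberg bond orders are those of GFN2-xTB. On the oxygen side you see O8-H5 with a bond order of 0.25 at the saddle point and H4-O9 with a bond order of 0.48. On the nitrogen side you see N4-H4 with a bond order of 0.38 and N5-H5 with a bond order of 0.63. The heavy atoms around the bridge show C11-O8 with a bond order of 1.20, N4-C11 with a bond order of 0.81 and O9-C3 with a bond order of 1.33.

Now look at the two bonds that break, in lengths. The substrate side gives N4-H4 measuring 1.05 Å at the start of the path, then N4-H4 at 1.33 Å at the transition state. The forecast of 1.20 Å for N4-H4 was 0.13 Å too short. For the pyridone nitrogen you read N5-H5 at 1.04 Å at the start of the path, then N5-H5 at 1.13 Å at the saddle point. The forecast of 1.35 Å for N5-H5 lay 0.22 Å too long. The potential was fitted to ωB97M-V/def2-TZVPD. A fit to DFT on similar steps lowered the energy of the saddle point by three tenths of a kcal/mol.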